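Here is the reaction on the board, so look at it with me: `CC(=O)OCC[S:6]C.C[CH:2](C)[Cl:5]>>CC(=O)OCC[S@+:6](C)[CH:2](C)C.[Cl-:5]`.

What did the forecaster think on seeing these structures? It reasoned that S6 should reach C2 from the side opposite Cl5.

As drawn, from left to right, this step is a bimolecular alkylation of a sulfide by an alkyl halide to a sulfonium salt.

You need names for the two molecules. Partner A is `C[S:6]CCOC(C)=O`, which bears S6, and partner B is `C[CH:2](C)[Cl:5]`, which bears C2 and Cl5.

Now read the drawing. S6 carries a methyl group on one side, and on the other a chain of two carbons that ends at the oxygen of an ester group. C2 carries two methyl groups and Cl5. Two bonds change: S6-C2 forms and C2-Cl5 breaks. On the right of the arrow S6 bears a positive charge and Cl5 stands alone as an anion.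

How high should the barrier be? The forecaster reasoned that the ester would pull on the sulfur lone pair through the chain. It expected this effect to dampen the sulfur only slightly. It thought that the two methyl groups on C2 would obstruct the approach of a fairly large sulfur atom and push the barrier up. You would then count sulfur as a soft nucleophile and chloride as a reasonable leaving group, the forecaster argued. It expected a step that would be feasible and would run slowly. The forecaster guessed its barrier from these points.

And the lengths at the saddle point? The forecaster reasoned that C2-Cl5 would have to stretch a great deal before a weakly nucleophilic sulfur could engage. It expected S6-C2 to stay long because of the secondary carbon and the soft sulfur.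

What should the saddle point look like? The forecaster reasoned that neutral molecules would have to climb toward a separated pair of ions. It concluded that the transition state would be late.

Now we turn to the calculation. What follows is electronic energy at B3LYP-D3(BJ)/ma-def2-SVP (with p functions on hydrogen) in a conductor-like polarizable continuum model of acetonitrile wherever nothing else is named, with each barrier counted from the separated molecules; the geometries were optimised in that medium too.

Which pairing of orbitals comes first to mind when you look at the two partners? The gap from the HOMO of partner A to the LUMO of partner B, 6.4 eV, is smaller than the gap from the HOMO of partner B to the LUMO of partner A, 8.0 eV.

What does it cost to bring the partners to the saddle point, and what comes back? The 0.5 kcal/mol of electronic energy to distort partner A, the 24.2 kcal/mol of electronic energy to distort partner B and the electronic interaction energy of -11.8 kcal/mol between them add up to the barrier of 12.9 kcal/mol in electronic energy above the separated molecules at B3LYP-D3(BJ)/ma-def2-SVP (with p functions on hydrogen) in a conductor-like polarizable continuum model of acetonitrile. The blind forecast of 25.0 kcal/mol for the barrier in electronic energy above the separated molecules at B3LYP-D3(BJ)/ma-def2-SVP (with p functions on hydrogen) in a conductor-like polarizable continuum model of acetonitrile was 12.1 kcal/mol too high.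

Next, take the geometry, one bond at a time. For the forming bond, the optimised structure shows S6-C2 at 1.86 Å at the product end of the path and S6-C2 at 2.66 Å at the transition state. The forecast of 2.50 Å for S6-C2 was 0.16 Å too short.

Then take the breaking bond. Along the path you find C2-Cl5 at 1.86 Å at the reactant end of the path and C2-Cl5 at 2.59 Å at the transition state. The forecast of 2.40 Å for C2-Cl5 was 0.19 Å too short.

Where has the electron density gone by the saddle point? Bond orders are Wiberg bond orders in the IAO basis and charges are IAO charges. Look at the chlorine: the calculation has a charge of -0.22 e on Cl5 at the reactant end of the path and a charge of -0.74 e on Cl5 at the transition state. Look at the sulfur next, with a charge of 0.04 e on S6 at the reactant end of the path and a charge of 0.20 e on S6 at the transition state. Between the two molecules, partner A has given up 0.22 e of charge at the transition state, and partner B has taken up 0.22 e of charge at the transition state.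

How far has each bond come? The saddle point carries a bond order of 0.29 for S6-C2 at the transition state and a bond order of 0.30 for C2-Cl5. S6-C2 stands at 31% of its change in bond order, and C2-Cl5 stands at 67% of its change in bond order. On average the two forming and breaking bonds stand at 49% of their change in bond order. The blind forecast that the transition state would be late does not hold: the transition state is central. B3LYP-D3(BJ)/ma-def2-SVP puts this step's barrier too low: on the same geometries ωB97M-V/def2-TZVP gives 22.5 kcal/mol.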